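Start with what sits where in `COC/[N:7]=[CH:5]/[N:3](C)[C:9](C)=O>>COC[N:7](/[CH:5]=[N:3]/C)[C:9](C)=O`: on the left, N3 carries a methyl group and the acetyl group, whose carbonyl carbon is C9, and N7 carries the methoxymethyl group through its methylene carbon. The step drawn here, read from left to right, is a 1,3-shift of an acyl group between the two nitrogens of an amidine. C5 is the amidine carbon between the two nitrogens, with one hydrogen on it; in the reactant it has a double bond to N7 and a single bond to N3. N3 has three neighbours there, C5, C9 and the methyl carbon, while N7 has two, C5 and the methylene carbon. C9 bears its own methyl group and the carbonyl oxygen. The C9-N3 bond breaks and the C9-N7 bond forms. C5-N7 drops to a single bond and N3-C5 rises to a double bond. In the product, N7 bears the acetyl group beside the methoxymethyl group, and N3 bears the methyl group and the new double bond to C5. Gas phase, electronic energies, barriers from the reactant at its lowest located minimum; the geometries come from B3LYP-D3(BJ)/def2-SVP. 42.8 kcal/mol at M06-2X/def2-TZVP, 40.4 kcal/mol at ωB97M-V/def2-TZVP: this step's barrier moves by -2.4 kcal/mol between the two. Among the 76 steps of its class computed alike the median move is -1.8 kcal/mol; between -2.2 kcal/mol and -1.3 kcal/mol lie eight of ten: this step lies under the lower end of that span. For a next step of this class computed alike, add the class's median to its barrier at M06-2X/def2-TZVP and allow 0.5 kcal/mol either way for the barrier at ωB97M-V/def2-TZVP: eight of ten or more of the counted steps lay inside. If nothing is added, this step's barrier at M06-2X/def2-TZVP is 2.4 kcal/mol off the one at ωB97M-V/def2-TZVP; once the median is added the distance is 0.6 kcal/mol (the sum: 41.0 kcal/mol): outside the allowance. This step belongs to the 76 steps counted.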